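`COc1ccc([C@H:6]([CH:4]=[CH2:3])[O:5][C:7]#[N:8])cc1`

Bonds to make and break: N8-C3 has to form and O5-C6 has to break, in `COc1ccc([C@H:6]([CH:4]=[CH2:3])[O:5][C:7]#[N:8])cc1>>COc1ccc(/[CH:6]=[CH:4]/[CH2:3][N:8]=[C:7]=[O:5])cc1`. As drawn, from left to right, this step is a [3,3]-sigmatropic rearrangement of an allylic cyanate or thiocyanate to an isocyanate or isothiocyanate.

Left side, atom by atom. C6 carries O5 and three other groups: one hydrogen, the vinyl group made of C4 and C3, and an aryl ring with a methoxy group para to C6. The configuration at C6 is drawn as a defined stereocentre. O5 links C6 to C7, and C7 is the cyano carbon, triply bonded to N8. N8 is the terminal atom of that chain and bears nothing else. C7 bears no substituent beyond O5 and N8. C4 carries one hydrogen, and C3 is the methylene end of the alkene, with two hydrogens.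

Right side. The product is an isocyanate. C3 is now a methylene group between C4 and N8, N8 is doubly bonded to C7, and C7 is doubly bonded to O5, which has become the terminal atom. C6 and C4 carry one hydrogen each and share the new alkene, drawn trans, with the aryl ring on C6 and the methylene C3 on C4. C6 is an alkene carbon here and is drawn with no stereocentre. The aryl ring and its methoxy group come through as drawn, with none of their bonds changing.

Bookkeeping for the other four bonds. C7-O5 rises to a double bond. N8-C7 goes from triple to double. C6-C4 rises to a double bond. C4-C3 drops to a single bond. Going round the atoms gives N8, C7, O5, C6, C4, C3 and back to N8, and at the saddle point these reacting atoms form a ring of six atoms. O5 and N8 both stay on C7 throughout. What changes is how that unit is tied to the carbon chain: through O5 on C6 at the start, through N8 on C3 at the end.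

How far have N8-C3 and O5-C6 come when the path crosses its saddle point?

Counted from the minimum at the reactant end of the path, the energies are electronic, at B3LYP-D3(BJ)/def2-SVP in the gas phase; how far a bond has come is measured by the share made of its change in Wiberg bond order from end to end of the path. 7.7 kcal/mol up to the saddle point, -34.5 kcal/mol from end to end of the path. At the saddle point N8-C3 measures 2.76 Å (bond order 0.09) and O5-C6 measures 2.00 Å (bond order 0.36). At the saddle point the two forming and breaking bonds have come 33% of their way on the mean; its class, 162 steps computed alike, has a median of 38%, with eight of ten from 34% to 41%: this step lies at the lower edge of that span, within a point of its end. These steps split at their median reaction energy, -29.8 kcal/mol: the more downhill half has its saddle points at a median of 36%, the other half at 40%: in this class the bonds have come less far at the saddle points of the more downhill steps; this step is of the more downhill half. Its class beside two others computed alike, in the order of their median reaction energies; each gives that median and the median of how far the bonds have come at the saddle points: a 1,3-dipolar cycloaddition of a nitrile oxide to an alkene, 1,461 steps: -34.6 kcal/mol, 26%; this step's class, 162 steps: -29.8 kcal/mol, 38%; a 1,3-dipolar cycloaddition of nitrous oxide to an alkene, 71 steps: +0.9 kcal/mol, 42%. Within 4 points of the median of this step's class: there lie eight of ten or more of its steps, and so much a next step of the class has to allow for; less far the more downhill that next step is. With the geometries unchanged, a better level, ωB97M-V/def2-TZVP, gives this step a barrier of 13.4 kcal/mol and a reaction energy of -28.2 kcal/mol. At ωB97M-V/def2-TZVP the median reaction energy for this step's class would be about -24 kcal/mol in place of -29.8 kcal/mol. At ωB97M-V/def2-TZVP the median reaction energy for the 1,3-dipolar cycloaddition of a nitrile oxide to an alkene would be about -45 kcal/mol in place of -34.6 kcal/mol. At ωB97M-V/def2-TZVP the median reaction energy for the 1,3-dipolar cycloaddition of nitrous oxide to an alkene would be about -5 kcal/mol in place of +0.9 kcal/mol, so over half of the steps counted for it are downhill, not uphill.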